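`CC(=O)[N-:4]/[N+:5](C)=[N:6]/C(F)F.Cl[C:8]#[CH:9]>>CC(=O)[N:4]1[N:5](C)[N:6](C(F)F)[CH:9]=[C:8]1Cl`

`CC(=O)[N-:4]/[N+:5](C)=[N:6]/C(F)F.CS[C:8]#[CH:9]>>CS[C:8]1=[CH:9][N:6](C(F)F)[N:5](C)[N:4]1C(C)=O`

One class holds both reactions shown: taken from left to right as drawn, either one is a 1,3-dipolar cycloaddition of an azimine to an alkyne.

One swap separates the two reactions: the chloro member has a chlorine atom on C8, the methylthio member a methylthio group on C8, bound through sulfur. The left-hand side of each holds two molecules. One is the same azimine in both members, an open chain of N4, N5 and N6 with an acetyl group on N4, a methyl group on N5 and a difluoromethyl group on N6; N4 carries the formal negative charge, N5 the formal positive charge, and N5 and N6 share a double bond. The other is a terminal alkyne, C8 triple-bonded to C9, with a hydrogen on C9 and the varied group on C8. The right-hand side of each holds one neutral molecule, a five-membered ring of N4, N5, N6, C9 and C8. It has two new bonds that the left-hand side lacks: N6-C9 and N4-C8. N6-N5 drops to a single bond, and C9-C8 is a double bond on the right-hand side, where the left-hand side has a triple bond. The varied group sits directly on C8, an atom whose bonds change, on both sides; on the right-hand side C8 is also bonded to N4.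

Gas phase and electronic energy are common to the four reaction energies; a reaction energy is, for both members, the difference between the separate, relaxed molecules of the two sides, left-hand side subtracted from right-hand side; two reaction energies within 1.0 kcal/mol of each other are too close to call; otherwise the more negative one is named as the lower; reactants and products keep the structures optimised at B3LYP-D3(BJ)/def2-SVP, at whichever level their energy is computed.

At B3LYP-D3(BJ)/def2-SVP the reaction energy of the chloro member is -71.4 kcal/mol and that of the methylthio member -70.3 kcal/mol; the chloro member's reaction energy is the lower of the two, by 1.1 kcal/mol.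

The chloro member has a reaction energy of -62.0 kcal/mol at B3LYP-D3(BJ)/def2-TZVP, the methylthio member one of -59.6 kcal/mol; the two differ by 2.4 kcal/mol, with the chloro member the lower.

Run the methylthio member's reaction forwards and the chloro member's backwards, on paper: the energy of that exchange is the methylthio member's reaction energy less the chloro member's.

The step from B3LYP-D3(BJ)/def2-SVP to B3LYP-D3(BJ)/def2-TZVP changes the reaction energy of the chloro member by +9.4 kcal/mol and that of the methylthio member by +10.7 kcal/mol; the difference between the two changes by 1.3 kcal/mol, from +1.1 kcal/mol to +2.4 kcal/mol.

The count for this class covers 590 pairs built from 390 reactions: the median shift of a reaction energy is 9.5 kcal/mol in size, the median change of a difference 1.1 kcal/mol; eight in ten differences change by 1.8 kcal/mol or less; ranking is possible at B3LYP-D3(BJ)/def2-SVP for 463 pairs: at B3LYP-D3(BJ)/def2-TZVP the ranking comes out the same in 425, opposite in none, too close to call in 38; this pair is one of the pairs counted for the class.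

Looking ahead to the next pair of this class, take the difference as it stands at B3LYP-D3(BJ)/def2-SVP and use that value at B3LYP-D3(BJ)/def2-TZVP: eight pairs out of ten stay within 1.8 kcal/mol; the lower member stays the lower in 425 of 463 pairs that can be ranked; single reaction energies are shifted at least twice as much, 9.5 kcal/mol against 1.1 kcal/mol in the median; the counts compare one setting with the other and give no verdict on either level.

For this pair the rule is off by 1.3 kcal/mol, a miss within the 1.8 kcal/mol that covers eight pairs in ten; the chloro member stays the lower member, at B3LYP-D3(BJ)/def2-SVP and at B3LYP-D3(BJ)/def2-TZVP.

How often such an estimate holds was counted on some computed cases of the class; for further cases it may hold less often.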